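Bonds in `CC(C)/[N:3]=[C:8](\C)[N-:4][N+:6]#[C:5]c1ccccc1F>>CC(C)[n:3]1[c:8](C)[n:4][n:6][c:5]1-c1ccccc1F`: none to break as drawn, and C5-N3 to make. That new bond joins the two ends of a five-atom chain, which runs N3, C8, N4, N6, C5. As drawn, from left to right, this step is a ring closure of an N-imidoyl nitrile imine to a 4H-1,2,4-triazole.

Reactant, end to end. N3 is doubly bonded to C8 and bears an isopropyl group through that group's central carbon. C8 carries a methyl group and is singly bonded to N4. N4 has the formal minus charge and N6 next to it the formal plus charge, while the molecule as a whole is neutral. N6 is triply bonded to C5, and C5 bears the aryl group, a phenyl ring with fluorine on the ring carbon next to the point of attachment.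

Now what is new in the product. C5-N3 closes a five-membered ring of three nitrogens and two carbons. Written with localised bonds, C8-N3 drops to a single bond, N4-C8 rises to a double bond, and C5-N6 goes from triple to double. Both formal charges are gone. N3 now bears C5, C8 and the isopropyl carbon, and C5 now bears N3, N6 and the aryl group.

Electronic energies in the gas phase, barriers from the reactant at its lowest located minimum; both levels on geometries from B3LYP-D3(BJ)/def2-SVP. -0.8 kcal/mol: by so much this step's barrier moves from B3LYP-D3(BJ)/def2-SVP, 4.6 kcal/mol, to ωB97M-V/def2-TZVP, 3.8 kcal/mol. The median move among 65 steps of its class computed alike is -1.1 kcal/mol; between -1.8 kcal/mol and -0.8 kcal/mol fall eight of ten moves: this step lies at the upper edge of that span. To estimate the barrier at ωB97M-V/def2-TZVP of a next step computed alike, take its barrier at B3LYP-D3(BJ)/def2-SVP, add the median of the class and keep 0.7 kcal/mol as allowance; eight of ten or more of the counted steps lay inside. This step's own barriers, 4.6 kcal/mol at B3LYP-D3(BJ)/def2-SVP and 3.8 kcal/mol at ωB97M-V/def2-TZVP, differ by 0.8 kcal/mol; the class's median added gives a sum of 3.5 kcal/mol, 0.3 kcal/mol away: within the allowance. This step is not among the 65 steps counted.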